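What has to be made and what has to be broken in `FC(F)(F)c1ccc(-c2cc[c:4]([N:7]=[N+:9]=[N-:2])[n:5]c2)cc1>>FC(F)(F)c1ccc(-c2cc[c:4]3[n:7][n:9][n:2][n:5]3c2)cc1`? One bond has to form, N5-N2, and none is drawn as breaking. N5 is the ring nitrogen next to C4, C4 carries the azide chain through N7, and N2 is the far end of that chain, so the new bond closes a five-membered ring of C4, N7, N9, N2 and N5. Two further bonds join the same atoms on both sides and change only in computed order: C4-N7 up, N9-N2 down. The aryl group with its trifluoromethyl group carries none of these bonds. The step drawn here, read from left to right, is an azide-tetrazole ring closure.

The saddle point and the minima on both sides were optimised at B3LYP-D3(BJ)/def2-SVP; every other level here is a single point on those structures. A sceptic wants three things settled. How high is the barrier at the level of the geometry? What do the other levels give for this same saddle point? And how do the two sides of the step stand at each level?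

From here on, energies are given in electronic energy at B3LYP-D3(BJ)/def2-SVP in the gas phase, unless something else is named, and a barrier is counted from the reactant at its lowest located minimum. The calculation assigns the ring closure a 20.9 kcal/mol barrier in electronic energy above the reactant at its lowest located minimum at B3LYP-D3(BJ)/def2-SVP in the gas phase. A single point with another basis set brings an 18.1 kcal/mol barrier in electronic energy above the reactant at its lowest located minimum at B3LYP-D3(BJ)/6-31G(d)//B3LYP-D3(BJ)/def2-SVP in the gas phase. A single point with another functional, on the original basis set, brings a 21.1 kcal/mol barrier in electronic energy above the reactant at its lowest located minimum at PBE0-D3(BJ)/def2-SVP//B3LYP-D3(BJ)/def2-SVP in the gas phase.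

Now the two sides of the step. The level of the geometry assigns them a 2.2 kcal/mol reaction energy in electronic energy between the separate, relaxed molecules of the two sides at B3LYP-D3(BJ)/def2-SVP in the gas phase. The other basis set brings a -1.2 kcal/mol reaction energy in electronic energy between the separate, relaxed molecules of the two sides at B3LYP-D3(BJ)/6-31G(d)//B3LYP-D3(BJ)/def2-SVP in the gas phase. The other functional brings a -2.1 kcal/mol reaction energy in electronic energy between the separate, relaxed molecules of the two sides at PBE0-D3(BJ)/def2-SVP//B3LYP-D3(BJ)/def2-SVP in the gas phase.

How far does each single point stand from the level of the geometry, barrier against barrier? Take the other basis set: set against B3LYP-D3(BJ)/def2-SVP, B3LYP-D3(BJ)/6-31G(d)//B3LYP-D3(BJ)/def2-SVP lowers the barrier, counted from the reactant at its lowest located minimum, by 2.8 kcal/mol, both in electronic energy in the gas phase. For the other functional, set against B3LYP-D3(BJ)/def2-SVP, PBE0-D3(BJ)/def2-SVP//B3LYP-D3(BJ)/def2-SVP moves the barrier, counted from the reactant at its lowest located minimum, by 0.2 kcal/mol, which counts as about the same, both in electronic energy in the gas phase.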